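Note to self, this step: `C[C:7]1=[C:4](c2cccc(Cl)c2)[N:6](C)[C:9](=[O:2])[C:3]1=O>>C[C:7](/[C:4](c1cccc(Cl)c1)=[N:6]/C)=[C:3]=O.[C-:9]#[O+:2]`.

On seeing the structures the forecaster thought that C9 would come out in one concerted but uneven motion, and it pictured the remaining four ring atoms unfolding into an open conjugated chain.

As drawn, from left to right, this step is a loss of carbon monoxide from a pyrrole-2,3-dione to an imidoylketene.

Reading the drawing: the reactant has a five-membered ring. C3 and C9 are both carbonyl carbons and sit next to each other. N6 carries a methyl group, C7 another methyl group and C4 a chlorophenyl group. N6-C9 and C9-C3 break, and C9 leaves with O2 as carbon monoxide. N6-C4 rises to a double bond, C3-C7 rises to a double bond, C9-O2 rises to a triple bond, and C7-C4 drops to a single bond.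

The forecaster reasoned that a bond between two adjacent carbonyl carbons would be inherently weak. It expected C9-C3 to be well on its way to broken at the transition state. The forecaster judged that N6-C9 would be strengthened as an amide bond by delocalisation of the nitrogen lone pair into the C9 carbonyl, and it expected that bond to have only begun to stretch. The forecaster concluded that the transition state would be central overall, with one bond advanced and the other lagging. For the height of the barrier, the forecaster reasoned that the aryl group on C4 would lower the cost somewhat through conjugation. It judged that the ring opening would still be far from easy, and it concluded that this would be a heating reaction.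

Now the calculation. It locates a saddle point with a single imaginary frequency of 216i cm-1, and the path has a single stage.

What lengths do the two breaking bonds reach? For the bond to nitrogen, the optimised structures have an N6-C9 distance of 1.39 Å at the reactant end of the path and an N6-C9 distance of 2.11 Å at the transition state. The forecast of 1.65 Å for N6-C9 came out 0.46 Å too short. The bond between the two carbons comes with a C9-C3 distance of 1.56 Å at the reactant end of the path and a C9-C3 distance of 2.28 Å at the transition state. The forecast of 2.10 Å for C9-C3 came out 0.18 Å too short.

What does the motion across the saddle look like? N6-C9 makes up 38% of the stretching of the two breaking bonds in the imaginary mode, and C9-C3 makes up 62% of the stretching of the two breaking bonds in the imaginary mode.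

How high is the climb? Barriers are counted from the minimum at the reactant end of the path; unless something else is named they are given in electronic energy, in the gas phase, at ωB97M-V/def2-TZVP//B3LYP-D3(BJ)/def2-SVP. For the step as drawn, the calculation has a reaction energy of 32.2 kcal/mol in electronic energy between the minima at the two ends of the path at ωB97M-V/def2-TZVP//B3LYP-D3(BJ)/def2-SVP in the gas phase. Solvent models next, one for each solvent. Going from the gas phase to the SMD (solvation model based on density) continuum model of toluene at B3LYP-D3(BJ)/def2-SVP, in electronic energy, raises the barrier, counted from the reactant at its lowest located minimum, by 4.5 kcal/mol. Going from the gas phase to the SMD (solvation model based on density) continuum model of acetonitrile at B3LYP-D3(BJ)/def2-SVP, in electronic energy, raises the barrier, counted from the reactant at its lowest located minimum, by 6.6 kcal/mol. The barrier in electronic energy above the minimum at the reactant end of the path in the gas phase, always with the saddle point and the minima on both sides as optimised at B3LYP-D3(BJ)/def2-SVP, comes to 50.3 kcal/mol at B3LYP-D3(BJ)/def2-SVP, 45.1 kcal/mol at B3LYP-D3(BJ)/def2-TZVP, 58.1 kcal/mol at PBE0-D3(BJ)/def2-SVP, 51.1 kcal/mol at ωB97X-D/6-311+G(d,p) and 47.6 kcal/mol at ωB97M-V/def2-TZVP. The blind forecast of 33.0 kcal/mol for the barrier in electronic energy above the minimum at the reactant end of the path at ωB97M-V/def2-TZVP//B3LYP-D3(BJ)/def2-SVP in the gas phase came out 14.6 kcal/mol too low.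

Last question: how far have the bonds come? By bond order is meant the Wiberg bond order in the IAO basis, by charge the IAO charge, at B3LYP-D3(BJ)/def2-SVP. The bond order of N6-C9 at the transition state, 0.31, is larger than that of C9-C3, 0.23. The frame carries N6-C4 with a bond order of 1.68 at the transition state, C3-C7 with a bond order of 1.49 and C7-C4 with a bond order of 1.14. The leaving fragment has C9-O2 with a bond order of 2.33. On charges, the calculation has a charge of -0.17 e on N6 at the reactant end of the path and a charge of -0.24 e on N6 at the transition state. The carbon that leaves comes with a charge of 0.37 e on C9 at the reactant end of the path and a charge of 0.18 e on C9 at the transition state. The carbon that stays shows a charge of 0.30 e on C3 at the reactant end of the path and a charge of 0.43 e on C3 at the transition state. N6-C9 stands at 75% of its change in bond order, and C9-C3 stands at 74% of its change in bond order. By this measure the two bonds are about level, so the forecast that N6-C9 would lag does not hold. The two breaking bonds have made 74% of their change in bond order on average. The blind forecast that the transition state would be central does not hold: the transition state is late.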